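`C=C/[CH:4]=[CH:2]\[CH:8]=[CH:9]/[CH2:1]c1ccc(F)cc1>>C=C[CH2:4]/[CH:2]=[CH:8]\[CH:9]=[CH:1]\c1ccc(F)cc1`

`C=C/[CH:4]=[CH:2]\[CH:8]=[CH:9]/[CH2:1]C1CCC1>>C=C[CH2:4]/[CH:2]=[CH:8]\[CH:9]=[CH:1]\C1CCC1`

The two reactions shown share their class: either one, taken from left to right as drawn, is a [1,5]-sigmatropic hydrogen shift.

The 4-fluorophenyl member and the cyclobutyl member are drawn on the same open chain of seven carbons, with a vinyl group on C4 at one end and C1 at the other. On the left-hand side of each reaction stands this chain with C2-C4 and C9-C8 as double bonds and C1 as a saturated carbon that carries H1. On the right-hand side stands its isomer, in which C4 is the saturated carbon that carries the former H1 and C1 is a doubly bonded carbon. H1-C4 forms and H1-C1 breaks. C1-C9 rises to a double bond and C8-C2 rises to a double bond; C9-C8 drops to a single bond and C2-C4 drops to a single bond. The one group that is changed is the substituent on C1: a 4-fluorophenyl group in the 4-fluorophenyl member, a cyclobutyl group in the cyclobutyl member. On the left-hand side this group stands on C1, an atom whose bonds change, the carbon bearing H1. On the right-hand side it stands on the same carbon, at one end of the new C1-C9 double bond.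

Only the kind of energy changes; level and medium stay B3LYP-D3(BJ)/def2-SVP and the gas phase; a difference of 1.0 kcal/mol or less is too close to call; above that, the lower reaction energy is the more negative or less positive one; reactants and products keep the structures optimised at B3LYP-D3(BJ)/def2-SVP, where their harmonic frequencies are computed as well; both reaction energies are defined alike: the difference between the reactant and the product, each at its lowest located minimum, with the left-hand side subtracted; free energy is meant at 298.15 K, with each molecule as an ideal gas at 1 atm.

For the reaction energy in electronic energy the calculation returns 0.8 kcal/mol for the 4-fluorophenyl member and 4.9 kcal/mol for the cyclobutyl member: a difference of 4.1 kcal/mol, and the 4-fluorophenyl member lies lower.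

In free energy the reaction energy of the 4-fluorophenyl member is 0.4 kcal/mol and that of the cyclobutyl member 4.0 kcal/mol: the 4-fluorophenyl member is lower in reaction energy by 3.6 kcal/mol.

Subtracting the 4-fluorophenyl member's reaction energy from the cyclobutyl member's gives the energy of a formal exchange: the cyclobutyl member's reaction forwards, the 4-fluorophenyl member's backwards.

Between electronic energy and free energy the shifts in reaction energy are -0.4 kcal/mol for the 4-fluorophenyl member, -0.9 kcal/mol for the cyclobutyl member: the difference goes from +4.1 kcal/mol to +3.6 kcal/mol, a change of 0.5 kcal/mol.

The count for this class covers 206 pairs built from 137 reactions: 0.4 kcal/mol is the median size of a difference's change, 0.4 kcal/mol that of a reaction energy's shift; in eight pairs out of ten the change is 0.8 kcal/mol or less; of 120 pairs with a lower member in electronic energy, that member is still the lower in free energy in 101, the other one in none, and the call is too close in 19; this pair is one of the pairs counted for the class.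

If a pair is a new one of this class, estimate the difference in free energy by the one in electronic energy; eight times out of ten the two lie within 0.8 kcal/mol; the ranking is kept in 101 of 120 ranked pairs; here the difference is no steadier than a single reaction energy, whose median shift is 0.4 kcal/mol against 0.4 kcal/mol; the counts compare one setting with the other and give no verdict on the harmonic treatment.

Carried over unchanged, this pair's difference would be off by 0.5 kcal/mol, within the 0.8 kcal/mol allowed; the ranking is the same both times: the 4-fluorophenyl member lies lower in electronic energy and in free energy.

How often such an estimate holds was counted on some computed cases of the class; for further cases it may hold less often.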